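What sits on and next to the reacting atoms in `O=C(C(F)(F)F)[C:9](/[CH:1]=[CH:3]\[CH:6]=[CH2:7])=[C:2]=[O:5]>>O=C(C(F)(F)F)[C:9]1=[CH:1][CH:3]=[CH:6][CH2:7][C:2]1=[O:5]`? C9 carries the trifluoroacetyl group, whose carbonyl carbon and three fluorines stand outside every bond that changes. C9 is also the inner carbon of the ketene unit: it is double-bonded to C2, and C2 is double-bonded to O5. C2 bears nothing beyond C9 and O5. From C9 the chain runs on through C1, C3 and C6 to C7. C1, C3 and C6 bear one hydrogen each, and C7 is a methylene end with two. The C1-C3 double bond is drawn cis, with C9 and C6 on the same side of it.

The step drawn here, read from left to right, is a six-electron ring closure of a dienylketene to a cyclohexa-2,4-dienone.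

Which atoms meet? The two ends of the open carbon chain are C2 and C7. C2-C7 forms as the new bond, between the central carbon of the ketene unit and the methylene end. The drawing adds no other bond and no bond breaks, so reactant and product are isomers.

What becomes of the bonds along the chain? C9-C1 rises to a double bond, and C3-C6 rises to a double bond. C2-C9 drops to a single bond, C1-C3 drops to a single bond, and C6-C7 drops to a single bond.

What is new in `[O:5]=[C:2]1[CH2:7][CH:6]=[CH:3][CH:1]=[C:9]1C(=O)C(F)(F)F`? It has a six-membered ring of carbon atoms, in which C2 is a ketone carbon and C7 a ring methylene. The trifluoroacetyl group stays on C9.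

Both barriers are electronic energies in the gas phase, counted from the reactant at its lowest located minimum, on geometries from B3LYP-D3(BJ)/def2-SVP. 10.3 kcal/mol at B3LYP-D3(BJ)/def2-SVP, 13.2 kcal/mol at ωB97M-V/def2-TZVP: this step's barrier moves by +2.9 kcal/mol between the two. Among the 66 steps of its class computed alike the median move is +2.7 kcal/mol; between +2.2 kcal/mol and +3.2 kcal/mol lie eight of ten: this step lies inside that span. The barrier at B3LYP-D3(BJ)/def2-SVP with the class's median added came within 0.5 kcal/mol of the barrier at ωB97M-V/def2-TZVP in eight of ten or more of these steps: allow for as much on a next step of the class. This step's own sum, 13.0 kcal/mol, misses its barrier at ωB97M-V/def2-TZVP by 0.2 kcal/mol: within the allowance; with nothing added the two barriers lie 2.9 kcal/mol apart; this step is itself among the 66 steps counted.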